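As drawn, the vinyl member is `C=C[N:9]=[N+:1]=[N-:6].CCO[C:3]1=[CH:7]CCC1>>C=C[N:9]1[N:1]=[N:6][C@:3]2(OCC)CCC[C@H:7]12`. The azide `C=C[N:9]=[N+:1]=[N-:6]` carries its vinyl group on N9, the substituted end of the chain N9, N1, N6, and N9 gains a bond in this step. Its partner `CCO[C:3]1=[CH:7]CCC1` is the same in both members: the ethoxy group sits on C3, and C7, the other carbon of the double bond, bears a hydrogen. Two bonds form, N9-C7 and N6-C3, and a ring of five atoms closes. C7-C3 drops to a single bond, and N9-N1 drops to a single bond. The second member, with the azide `N#CC[N:9]=[N+:1]=[N-:6]`, differs in the group on N9 alone: a cyanomethyl group stands there, its cyano group one carbon removed from N9.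

The forecaster reasoned that the barrier would depend chiefly on how low the accepting orbital of the azide lay. It expected the cyano group to pull electron density through one carbon and to lower that orbital moderately. The forecaster expected the vinyl group to conjugate with the azide and to lower the orbital more substantially. The forecaster judged that ground-state stabilization of the conjugated azide would offset part of this. The forecaster expected the vinyl azide to have the lower barrier, and it guessed a size for the gap.

What follows is electronic energy at ωB97M-V/def2-TZVP on geometries from B3LYP-D3(BJ)/def2-SVP in the gas phase, with each barrier counted from the separated molecules, wherever nothing else is named. The blind forecast that the vinyl member would have the lower barrier does not hold: the barrier in electronic energy above the separated molecules at ωB97M-V/def2-TZVP//B3LYP-D3(BJ)/def2-SVP in the gas phase for the vinyl member, 23.5 kcal/mol, is higher than that for the cyanomethyl member, 21.3 kcal/mol. As to the size of the gap, the blind forecast of 1.5 kcal/mol for the gap by which the vinyl member would lie below the other, both barriers taken in electronic energy above the separated molecules at ωB97M-V/def2-TZVP//B3LYP-D3(BJ)/def2-SVP in the gas phase, came out 3.7 kcal/mol too large. From one member to the other, the barrier in electronic energy above the separated molecules at ωB97M-V/def2-TZVP//B3LYP-D3(BJ)/def2-SVP in the gas phase of the vinyl member lies 2.2 kcal/mol above that of the cyanomethyl member.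

The atom to look at in each transition state is N9, which bears the group that was changed. Bond orders are Wiberg bond orders in the IAO basis and charges are IAO charges, at B3LYP-D3(BJ)/def2-SVP. On this atom, the charge on N9 at the transition state of the cyanomethyl member, -0.23 e, is more negative than that at the transition state of the vinyl member, -0.18 e. The two forming bonds and the other reacting atoms come next: the two members are about the same in the mean share of their change in bond order that the two forming bonds have made, the charge on N6, the charge on C7, the charge on C3 and the synchronicity, all at the transition state. Along the path, the transition state is early in both members.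

The step ends at `C=CN1N=N[C@]2(OCC)CCC[C@H]12` and `CCO[C@@]12CCC[C@@H]1N(CC#N)N=N2`, and the reaction energy in electronic energy between the separate, relaxed molecules of the two sides at ωB97M-V/def2-TZVP//B3LYP-D3(BJ)/def2-SVP in the gas phase for the cyanomethyl member, -36.6 kcal/mol, and that for the vinyl member, -35.6 kcal/mol, are about the same. For the level that supplied the geometries, the barrier in electronic energy above the separated molecules at B3LYP-D3(BJ)/def2-SVP in the gas phase for the vinyl member, 16.0 kcal/mol, is higher than that for the cyanomethyl member, 13.8 kcal/mol.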